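`O=[C:6]1[O:4][CH2:8][CH:2]=[CH:7][C@H:3]1C(F)F>>O=[C:6]=[O:4].FC(F)/[CH:3]=[CH:7]\[CH:2]=[CH2:8]`

`O=[C:6]1[O:4][CH2:8][CH:2]=[CH:7][C@@H:3]1c1ccoc1>>O=[C:6]=[O:4].c1cc(/[CH:3]=[CH:7]\[CH:2]=[CH2:8])co1`

Each of the two reactions drawn here, read from left to right, is a retro-hetero-Diels-Alder loss of carbon dioxide from a 3,6-dihydro-2-pyranone to a diene.

The ring is the same in both reactions: the difluoromethyl member and the 3-furyl member each start from a six-membered cyclic ester with one ring double bond. Read round the ring, carbonyl carbon C6 is bonded to O4, O4 to the methylene carbon C8, C8 to the alkene carbon C2, C2 to its double-bond partner C7, C7 to the saturated carbon C3, and C3 back to C6. In each reaction two ring bonds break, C3-C6 and C8-O4, and no new bond joins atoms that were apart. O4-C6 rises to a double bond, C3-C7 rises to a double bond, C2-C8 rises to a double bond, and C7-C2 drops to a single bond. The products are carbon dioxide, built from C6, O4 and the carbonyl oxygen, and a diene with the chain C3, C7, C2, C8, in which C8 is the methylene end and C3-C7 is drawn cis. The one group that is changed stands on C3: a difluoromethyl group in the difluoromethyl member, and a 3-furyl group, joined through a carbon of its furan ring, in the 3-furyl member. C3 is an atom of the breaking bond C3-C6, so the group sits directly on a reacting atom.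

The zero of both barriers is the reactant at its lowest located minimum; the numbers compared are electronic energies in the gas phase; the geometries come from B3LYP-D3(BJ)/def2-SVP for both levels; which barrier is the lower is said only for gaps over 1.0 kcal/mol.

The barriers at M06-2X/def2-TZVP are 54.7 kcal/mol for the difluoromethyl member and 48.2 kcal/mol for the 3-furyl member; the gap is 6.5 kcal/mol, and the lower barrier is the 3-furyl member's.

The difluoromethyl member comes to a barrier of 53.3 kcal/mol at ωB97M-V/def2-TZVP, the 3-furyl member to one of 47.3 kcal/mol: the 3-furyl member has the lower one, by 6.0 kcal/mol.

Between M06-2X/def2-TZVP and ωB97M-V/def2-TZVP the two barriers move by -1.4 kcal/mol (the difluoromethyl member) and -0.9 kcal/mol (the 3-furyl member); the gap between the two, counted as the 3-furyl member's barrier less the difluoromethyl member's, changes from -6.5 kcal/mol to -6.0 kcal/mol, by 0.5 kcal/mol.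

For the 387 pairs counted in this class, which 306 reactions make up, 1.5 kcal/mol is the median size of a barrier's move and 0.2 kcal/mol that of a gap's; eight of ten gaps move by 0.4 kcal/mol or less; 255 of the pairs have a gap that is called at M06-2X/def2-TZVP: at ωB97M-V/def2-TZVP the order is kept in 243 of these, turned round in none and too close to call in 12; this pair is among those counted.

With a further pair of the class in view, take the gap at M06-2X/def2-TZVP as the estimate of the gap at ωB97M-V/def2-TZVP, usually to within 0.4 kcal/mol; the barriers themselves move at least twice as far: 1.5 kcal/mol in the median against 0.2 kcal/mol; these numbers leave aside how near either level comes to the truth.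

Worked on this pair: a move of 0.5 kcal/mol, beyond the 0.4 kcal/mol that eight of ten keep; the order of the two holds, with the 3-furyl member the lower at M06-2X/def2-TZVP as at ωB97M-V/def2-TZVP.

How often such an estimate holds was counted on some computed cases of the class; for further cases it may hold less often.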